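In `C[Si:4](C)(C)[C@H:5]1[CH:6]=[CH:2][C:8]([N+](=O)[O-])=[CH:9]1>>C[Si:4](C)(C)[C@@H:6]1[CH:5]=[CH:9][C:8]([N+](=O)[O-])=[CH:2]1`, Si4-C6 has to be made and Si4-C5 has to be broken. The step drawn here, read from left to right, is a [1,5]-sigmatropic shift of a silyl group around a cyclopentadiene ring.

The reactant is a five-membered carbon ring, with C5, C6, C2, C8 and C9 in that sequence around it and back to C5. Its two double bonds are C6-C2 and C8-C9. C5 is the one ring carbon with four single bonds: it carries a hydrogen, the silicon Si4 and its two ring neighbours, C6 and C9. Si4 carries three methyl groups, and these stay on silicon in the product. C6, C2 and C9 each carry one hydrogen. C8 carries the nitro group and no hydrogen. C5 and C6 are ring neighbours, which puts the old and the new silicon-carbon bond on adjacent ring atoms.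

To reach the product, Si4-C5 breaks and Si4-C6 forms. C5-C9 rises to a double bond, and C2-C8 rises to a double bond. C6-C2 drops to a single bond, and C8-C9 drops to a single bond. C6 now carries the trimethylsilyl group and its hydrogen, while C5 keeps its hydrogen as a doubly bonded ring carbon. The nitro group stays on C8, two ring bonds from the silicon-bearing carbon in both structures. Without the labels, the two structures have identical connectivity and opposite marks at the stereocentre, so the product is the mirror image of the reactant.

Barriers from the reactant at its lowest located minimum, in electronic energy, in the gas phase, on geometries optimised at B3LYP-D3(BJ)/def2-SVP. This step's barrier reads 14.7 kcal/mol at B3LYP/def2-SVP and 13.7 kcal/mol at B3LYP-D3(BJ)/def2-SVP, a move by -1.0 kcal/mol. Its class, 212 steps computed alike, has a median of -0.4 kcal/mol for that change, with eight of ten from -1.1 kcal/mol to +0.4 kcal/mol: this step lies inside that span. The class's median move, -0.4 kcal/mol, is small: what counts on a next step of this class computed alike is the allowance: the barrier at B3LYP/def2-SVP with the median added came within 0.8 kcal/mol of the barrier at B3LYP-D3(BJ)/def2-SVP in eight of ten or more of these steps. Tried on this step: 14.3 kcal/mol expected, 13.7 kcal/mol found at B3LYP-D3(BJ)/def2-SVP: off by 0.6 kcal/mol, inside the allowance.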